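The bonds of this step change within a ring of five atoms, and the reaction as drawn is `[CH:4]#[N+:5][NH-:1].CCC/[CH:3]=[CH:7]\C>>CCC[C@@H:3]1[CH:4]=[N:5][NH:1][C@@H:7]1C`. As drawn, from left to right, this step is a 1,3-dipolar cycloaddition of a nitrile imine to an alkene. Partner A is `[CH:4]#[N+:5][NH-:1]`, which bears N1, C4 and N5, and partner B is `C/[CH:7]=[CH:3]\CCC`, which bears C3 and C7.

Two new bonds close the ring, C4-C3 and N1-C7. The product is a five-membered ring of C3, C4, N5, N1 and C7. C3 carries the propyl chain and C7 the methyl group, while C4 and N1 each carry one hydrogen. C3-C7 drops to a single bond. C4-N5 is drawn triple in partner A and double in the product. How long are the new bonds at the saddle point, how far has each come, and what does the climb to that point cost?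

The optimised saddle point has lengths of 2.28 Å for C4-C3 and 2.45 Å for N1-C7 at the transition state. The ring in the product has C4-C3 measuring 1.52 Å at the product end of the path and N1-C7 measuring 1.47 Å. To follow the change in each bond, a measure of its strength is needed: by bond order is meant the Wiberg bond order in the IAO basis, by charge the IAO charge, at B3LYP-D3(BJ)/def2-SVP. C4-C3 has made 27% of its change in bond order at the transition state, and N1-C7 has made 22% of its change in bond order. The bond order of N1-C7 at the transition state, 0.21, is smaller than that of C4-C3, 0.27. Among the bonds already present in the partners, the same structure shows a bond order of 2.11 for C4-N5 at the transition state and a bond order of 1.64 for C3-C7. Where, then, does this point lie between the two ends of the path? The two forming bonds have made 25% of their change in bond order on average, and the transition state is early. The path has a single stage.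

Which partner gives electrons to the other? The saddle point carries a net charge of -0.02 e on partner A at the transition state and a net charge of 0.02 e on partner B at the transition state.

How high is the step? What follows is electronic energy at ωB97M-V/def2-TZVP on geometries from B3LYP-D3(BJ)/def2-SVP in the gas phase, with each barrier counted from the complex of the two partners, wherever nothing else is named. On that basis the calculation finds a 12.2 kcal/mol barrier in electronic energy above the complex of the two partners at ωB97M-V/def2-TZVP//B3LYP-D3(BJ)/def2-SVP in the gas phase. What does it cost to bend each partner into its shape at the saddle point? The electronic distortion energy of partner B at B3LYP-D3(BJ)/def2-SVP in the gas phase, 5.1 kcal/mol, is smaller than that of partner A, 12.0 kcal/mol. The 12.0 kcal/mol of electronic energy to distort partner A, the 5.1 kcal/mol of electronic energy to distort partner B and the electronic interaction energy of -10.7 kcal/mol between them add up to the barrier of 6.4 kcal/mol in electronic energy above the separated molecules at B3LYP-D3(BJ)/def2-SVP in the gas phase. And where does the step end? The path closes with a reaction energy that comes to -64.4 kcal/mol in electronic energy between the minima at the two ends of the path at ωB97M-V/def2-TZVP//B3LYP-D3(BJ)/def2-SVP in the gas phase.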